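The forecaster thought at once of a hydrogen shift across a ring diene. The starting material is `C[Si](C)(C)[C@H:5]1C[CH:2]=[CH:3][CH:4]=[CH:9]1`, a six-membered ring with the trimethylsilyl group and H5 both on C5. The product is `C[Si](C)(C)[C:5]1=[CH:9][CH:4]=[CH:3][CH2:2]C1`. As drawn, H5-C5 breaks and H5-C2 forms. C5-C9 rises to a double bond, C9-C4 drops to a single bond, C4-C3 rises to a double bond, and C3-C2 drops to a single bond. The diene has moved round the ring by one position, C5 now belongs to it, and C2 is a saturated ring carbon.

The forecaster pictured the hydrogen bridging C5 and C2 while the diene carbons share their electrons in between. It reasoned that the two ends of a diene in a six-membered ring lie further apart than in a five-membered ring, so that the ring would have to bend to bring them within reach of the hydrogen. On that ground the barrier was expected to lie above that of the easy shifts in five-membered rings. The forecaster argued that silicon would steady partial radical or carbanion character on C5 and that this would weaken the bond from C5 to H5. It thought that a silyl group on a carbon of the new diene would favour the product somewhat. The forecaster concluded that these two effects should take something off the value for the bare ring. For the geometry, it reasoned that the hydrogen would be shared about equally at the crossing point, so both partial bonds should be stretched beyond a normal carbon-hydrogen bond. The breaking bond was guessed to be a little less stretched than the forming one. The transition state was expected to be central.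

Now to the computed geometry, starting with the bond that is being made. The optimised saddle point has H5-C2 measuring 1.55 Å at the transition state. On this distance, the forecast of 1.45 Å for H5-C2 was 0.10 Å too short, which counts as a hit. The bond that is being given up appears with H5-C5 measuring 1.52 Å. The forecast of 1.39 Å for H5-C5 was 0.13 Å too short, which counts as a hit.

How far has each bond come by then? For what follows, the charges are IAO charges and the bond orders are of Wiberg's kind, in the IAO basis, at B3LYP-D3(BJ)/def2-SVP. In the calculation, H5-C2 has made 45% of its change in bond order at the transition state, and H5-C5 has made 52% of its change in bond order. The carbon skeleton shows a C5-C9 bond order of 1.37, a C9-C4 bond order of 1.46 and a C4-C3 bond order of 1.43. As for where the saddle point lies on the way, the blind forecast that the transition state would be central holds: the saddle point is central.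

That leaves the height of the climb. For the energy, the level is ωB97M-V/def2-TZVP//B3LYP-D3(BJ)/def2-SVP in the gas phase and the energies are given in electronic energy, unless something else is named; a barrier is counted from the reactant at its lowest located minimum. The shift of H5 from C5 to C2 comes with a barrier of 42.4 kcal/mol in electronic energy above the reactant at its lowest located minimum at ωB97M-V/def2-TZVP//B3LYP-D3(BJ)/def2-SVP in the gas phase. Set against this number, the blind forecast of 32.0 kcal/mol for the barrier in electronic energy above the reactant at its lowest located minimum at ωB97M-V/def2-TZVP//B3LYP-D3(BJ)/def2-SVP in the gas phase was 10.4 kcal/mol too low.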